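As drawn, the reactant `C=[C:9]=[N:5][CH:7]1C[CH:4]1C` has a nitrogen, N5, hanging on a three-membered carbon ring at C7. The neighbouring ring carbon C4 carries a methyl group, and a plain methylene completes the ring. On its other side N5 is doubly bonded to C9, and C9 is doubly bonded again to a terminal methylene. The product `C=[C:9]1[N:5]2[CH:7]1C[CH:4]2C` is bicyclic. A three-membered ring is made of C9, N5 and C7, and it shares the bond between N5 and C7 with a four-membered ring that also holds C4 and the old ring methylene. The terminal methylene still sits on C9. To get there, C7-C9 forms, C4-N5 forms, and C7-C4 breaks.

From the structures alone, the forecaster reasoned that the bent ring bond C7-C4 would be the weak spot. It reasoned that the methyl group on C4 could support positive charge as that bond stretches, and that the lone pair on N5 should attack C4 as an internal nucleophile. The forecaster pictured C7-C4 stretching before C4-N5 closes. It thought that C7 would then be left as a carbanion-like centre and that C9 would become electrophilic. The forecaster expected these two atoms to join only once the ring opening was complete, so the path should run in two stages over one barrier. The forecaster argued that the barrier should be high, because the product packs two small rings and because the gas phase would give separated charges no support. It expected the transition state to sit late, looking like the opened and charge-separated form.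

Now the path itself, from the reactant end. Two conventions come before any number: the level is B3LYP-D3(BJ)/def2-SVP in the gas phase and the energies are given in electronic energy, unless something else is named; a barrier is counted from the minimum at the reactant end of the path. Also, bond orders are Wiberg bond orders in the IAO basis.

The place to look near the start of the bond changes is the gap between C7 and C9, next to the two bonds at C4. The calculation finds that at 26% of the stretch of the path in which the bonds change the electronic energy at B3LYP-D3(BJ)/def2-SVP in the gas phase is 55.8 kcal/mol above the minimum at the reactant end of the path, with C7-C9 at 1.68 Å (bond order 0.55), C4-N5 at 2.47 Å (0.05), C7-C4 at 1.57 Å (0.81).

As for the sequence of the two new bonds, along the path C4-N5 lags behind C7-C9. The old ring bond can be asked about in the same way: along the path C7-C4 lags behind C7-C9. The forecast that C7 and C9 would join only once the ring opening was complete does not hold. Concerning the two bonds at C4: the blind forecast that C7-C4 would change before C4-N5 along the path has the numbers leaning in its favour: they put C7-C4 ahead, though not by enough on every measure for a firm call.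

How many stages does the path have? The forecast that the path would run in two stages does not hold: the path runs in one stage.

Where is the top of the hill? In the computed path, the transition state lies at 62% of the stretch of the path in which the bonds change. On its position, the blind forecast that the transition state would be late does not hold: judged by how far the bond changes have come, the transition state is central.

The height of that top comes out as a 68.2 kcal/mol barrier in electronic energy above the minimum at the reactant end of the path at B3LYP-D3(BJ)/def2-SVP in the gas phase. A single-point energy on the same geometry yields a 65.2 kcal/mol barrier in electronic energy above the minimum at the reactant end of the path at ωB97M-V/def2-TZVP//B3LYP-D3(BJ)/def2-SVP in the gas phase. The blind forecast of 38.0 kcal/mol for the barrier in electronic energy above the minimum at the reactant end of the path at B3LYP-D3(BJ)/def2-SVP in the gas phase lies 30.2 kcal/mol under the calculated value.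

What remains is the product end, where the thing to check is how N5 and C4 stand and what is left between C7 and C4: at 99% of the stretch of the path in which the bonds change the electronic energy at B3LYP-D3(BJ)/def2-SVP in the gas phase is 39.5 kcal/mol above the minimum at the reactant end of the path, with C7-C9 at 1.43 Å (bond order 1.00), C4-N5 at 1.70 Å (0.82), C7-C4 at 2.04 Å (0.06).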